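How far along its path does the saddle point of this step lie, and how does that compare with other steps of its class?

Let us begin with what the structures show as drawn: `CS[C:6](=[S:4])[O:7][C@@H:3](C)[CH2:5]C#N>>CS[C:6]([SH:4])=[O:7].C/[CH:3]=[CH:5]\C#N`. Take the reacting atoms of the reactant one at a time. C3 carries a methyl group and one hydrogen, and it is joined to O7 on one side and to C5 on the other. It is also the stereocentre of the reactant. C5 carries the cyano group and two hydrogens, and H5 is the one of these that moves. O7 links C3 to C6. C6 carries a methylthio group, and it is joined to O7 by a single bond and to S4 by a double bond. S4 has no other neighbour and no hydrogen on it.

As drawn, from left to right, this step is a Chugaev elimination.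

Now let us go through the bonds that change. One new bond forms: H5-S4, which takes H5 from carbon to sulfur. Two bonds break: H5-C5 and C3-O7. Three further bonds change their order. C5-C3 rises to a double bond, O7-C6 rises to a double bond, and C6-S4 drops to a single bond.

One molecule goes in and two come out. One product keeps C6 with its methylthio group. Its C6 now has a double bond to O7 and a single bond to S4, and S4 carries the former H5. The other product is built around C3 and C5. The methyl group stays on C3, the cyano group stays on C5, and each of these two carbons keeps one hydrogen. A double bond now joins them, and the stereocentre at C3 is gone.

At the saddle point, the reacting atoms form a ring of six atoms: H5, S4, C6, O7, C3 and C5. To place that saddle point on its path, the bonds to watch are H5-S4, H5-C5 and C3-O7, the one that forms and the two that break.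

How far a bond has come means the share that it has made of its change in Wiberg bond order between the path's two ends; energies are electronic, at B3LYP-D3(BJ)/def2-SVP, in the gas phase, counted from the minimum at the reactant end of the path. The barrier comes to 36.2 kcal/mol, the reaction energy to +4.3 kcal/mol. The saddle point in numbers: H5-S4 1.71 Å (bond order 0.41), H5-C5 1.31 Å (bond order 0.49) and C3-O7 2.01 Å (bond order 0.34). The 110 steps of its class, computed alike, have a median of 46% for how far the three forming and breaking bonds have come at the saddle point, and eight of ten lie between 41% and 50%; here it is 49% on the mean: this step lies at the upper edge of that span, within a point of its end. Of these steps the half with a reaction energy of +5.0 kcal/mol or under has its saddle points at a median of 44%, the other half at 47%: in this class the bonds have come less far at the saddle points of the less uphill steps; this step is of the less uphill half. Taken class by class, 154 classes computed alike: the classes' saddle points lie at a median of 26% in the third with the most downhill median reaction energies (-108.0 kcal/mol to -35.0 kcal/mol), 39% in the middle third, 51% in the third at the uphill end (-10.0 kcal/mol to +38.3 kcal/mol); this step's class, at +5.0 kcal/mol, belongs to the last third; for related steps textbooks know this direction, the more downhill the earlier the saddle point, as the Hammond postulate. In this step's class the bonds have come within 5 points of the class's median in eight of ten or more of the steps: so much to allow for on a next step of the class; less far the less uphill that next step is.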